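`C[C:1](C)=[C:4]=O.C[C:5]#[CH:8]`

Bonds to make, by label: C1-C8 and C4-C5, with none to break outright, as drawn in `C[C:1](C)=[C:4]=O.C[C:5]#[CH:8]>>C[C:1]1(C)[C:4](=O)[C:5](C)=[CH:8]1`. The step drawn here, read from left to right, is a [2+2] cycloaddition of a ketene with an alkyne to a cyclobutenone. The ketene is a three-atom chain, C1 double-bonded to C4 and C4 double-bonded to oxygen. C1 carries two methyl groups, and C4 has no substituent beyond those two double bonds. The alkyne is propyne: C5 carries a methyl group, C8 a hydrogen. The new bonds pair C1 with C8 and C4 with C5, so the hydrogen-bearing alkyne carbon is joined to the dimethyl carbon, and the methyl-bearing alkyne carbon to C4. C1-C4 drops to a single bond. C5-C8, triple in the alkyne, is double in the product. The four ring carbons of the product run C1, C4, C5, C8, and the oxygen stands on C4 as a carbonyl. The zero of every barrier is the separated molecules; barriers are told in electronic energy, at B3LYP-D3(BJ)/def2-SVP; nothing was optimised in a solvent model: the gas-phase geometries are kept, and the energy in such a model is computed on them as they are. For this step a barrier of 22.9 kcal/mol in the gas phase stands beside one of 20.9 kcal/mol in a conductor-like polarizable continuum model of acetonitrile; that makes a shift of -2.0 kcal/mol. Looking at all 80 counted steps of this class, this change of medium moves the barrier by -1.7 kcal/mol in the median; -3.2 kcal/mol to -0.4 kcal/mol covers eight of ten steps; this step is one of the counted; it lies within that span. For a further step that belongs to this class, its barrier in the gas phase less 1.7 kcal/mol stands for the one in the conductor-like model of acetonitrile, plus or minus 1.5 kcal/mol, the farthest that the span runs from its median; the margin speaks of the shift alone and leaves open whether the continuum model is right; the margin of this class is larger than half of its median shift (1.5 kcal/mol against 1.7 kcal/mol): in eight of ten counted steps the barrier shifts the same way, by -3.2 kcal/mol at one end and -0.4 kcal/mol at the other. With this step's own numbers the rule reads 22.9 kcal/mol less 1.7 kcal/mol, or 21.2 kcal/mol; the barrier computed in the conductor-like model of acetonitrile is 20.9 kcal/mol; the gap, 0.3 kcal/mol, lies inside the margin; the barrier in the gas phase, left as it is, lies 2.0 kcal/mol from the value computed in the conductor-like model of acetonitrile.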